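`CC(C)(C)[C:1](=[CH2:4])[CH2:2][Se@@:8](C)=[O:7]>>CC(C)(C)[C:1]([CH2:4][O:7][Se:8]C)=[CH2:2]`

`C[Se@@:8]([CH2:2][C:1](c1ccncc1)=[CH2:4])=[O:7]>>C[Se:8][O:7][CH2:4][C:1](c1ccncc1)=[CH2:2]`

As drawn, from left to right, either reaction is a [2,3]-sigmatropic rearrangement of an allylic sulfoxide or selenoxide (the Mislow-Evans type).

The tert-butyl member and the 4-pyridyl member share the same working part: a three-carbon allyl chain in which C4 is a terminal methylene, double-bonded to C1, and C2 is a methylene carrying selenium. Se8 bears a methyl group and a doubly bonded oxygen, O7, making each starting molecule an allylic methyl selenoxide. In both reactions the C4-O7 bond forms and the C2-Se8 bond breaks. C1-C2 rises to a double bond, C4-C1 drops to a single bond, and Se8-O7 drops to a single bond. At the transition state, the reacting atoms form a ring of five atoms. One group differs. The reaction drawn first is the tert-butyl member, with a tert-butyl group, and the one drawn second is the 4-pyridyl member, with a pyridine ring joined through the carbon opposite its nitrogen. That group stands directly on C1, the middle carbon of the chain, which is bonded to both C4 and C2, the carbons where the bonds form and break. In each product, C4 carries O7, O7 carries Se8 with its methyl group, and C2 is the terminal methylene of the double bond to C1.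

One set of geometries, from B3LYP-D3(BJ)/def2-SVP, serves both levels; both members' barriers are counted from the reactant at its lowest located minimum; no lower barrier is named where the two lie within 1.0 kcal/mol; the kind of energy and the medium stay the same throughout: electronic energy, in the gas phase. The barriers at B3LYP/def2-SVP are 9.6 kcal/mol for the tert-butyl member and 10.9 kcal/mol for the 4-pyridyl member: the two lie 1.3 kcal/mol apart, and the tert-butyl member has the lower barrier. For the tert-butyl member the barrier at B3LYP-D3(BJ)/def2-SVP is 9.2 kcal/mol, for the 4-pyridyl member it is 10.0 kcal/mol; the gap, 0.8 kcal/mol, is too close to call. The change from B3LYP/def2-SVP to B3LYP-D3(BJ)/def2-SVP moves the tert-butyl member's barrier by -0.4 kcal/mol and the 4-pyridyl member's by -0.9 kcal/mol; the gap, the 4-pyridyl member's barrier less the tert-butyl member's, goes from +1.3 kcal/mol to +0.8 kcal/mol: a move of 0.5 kcal/mol. Over 156 counted pairs, made of 125 reactions of this class, the median size of a barrier's move is 0.9 kcal/mol, that of a gap's move 0.5 kcal/mol; 1.6 kcal/mol or less holds for eight of ten gaps; 88 of the pairs have a gap that is called at B3LYP/def2-SVP: at B3LYP-D3(BJ)/def2-SVP the order is kept in 72 of these, turned round in none and too close to call in 16; the count holds this pair too. If a further pair of this class is in question, carry the gap over from B3LYP/def2-SVP to B3LYP-D3(BJ)/def2-SVP unchanged and allow 1.6 kcal/mol, which covers eight cases of ten; a barrier by itself moves by 0.9 kcal/mol in the median, more than a gap (0.5 kcal/mol) but less than twice as far; these numbers leave aside how near either level comes to the truth. This pair's own move of the gap, 0.5 kcal/mol, lies within the 1.6 kcal/mol of eight in ten; the pair's order, called at B3LYP/def2-SVP, comes too close to call at B3LYP-D3(BJ)/def2-SVP.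

How often such an estimate holds was counted on some computed cases of the class; for further cases it may hold less often.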